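In `COc1cccc(/[CH:4]=[CH:8]/[CH2:7][O:6][C:2](C(F)(F)F)=[NH:9])c1>>COc1cccc([C@H:4]([CH:8]=[CH2:7])[NH:9][C:2](C(F)(F)F)=[O:6])c1`, the bond N9-C4 has to be made and the bond O6-C7 has to be broken. The step drawn here, read from left to right, is a [3,3]-sigmatropic rearrangement of an allylic imidate to an amide (the Overman type). The drawn structures show changes in the bonds between these two sites as well: C2-O6 rises to a double bond, C7-C8 rises to a double bond, N9-C2 drops to a single bond, and C8-C4 drops to a single bond.

The saddle point and the minima on both sides were optimised at B3LYP-D3(BJ)/def2-SVP in the gas phase. At that saddle point the reacting atoms form a ring of six atoms, in the chair shape. Every other level named below is a single point on those structures. Two questions are open for this one step. What barrier and what reaction energy does each level assign to it? And how large is the shift against the level of the geometry?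

The setting, unless another is named: electronic energy, B3LYP-D3(BJ)/def2-SVP, the gas phase, with a barrier measured from the reactant at its lowest located minimum. The calculation gives the step a barrier of 30.7 kcal/mol at B3LYP-D3(BJ)/def2-SVP in the gas phase, in electronic energy, above the reactant at its lowest located minimum. For the step as a whole it has a reaction energy of -15.3 kcal/mol at B3LYP-D3(BJ)/def2-SVP in the gas phase, in electronic energy, between the reactant and the product, each at its lowest located minimum.

The next single point keeps the basis set of that level and takes another functional. This computed value is a barrier of 35.4 kcal/mol at PBE0-D3(BJ)/def2-SVP//B3LYP-D3(BJ)/def2-SVP in the gas phase, in electronic energy, above the reactant at its lowest located minimum. Beside it stands a reaction energy of -16.1 kcal/mol at PBE0-D3(BJ)/def2-SVP//B3LYP-D3(BJ)/def2-SVP in the gas phase, in electronic energy, between the reactant and the product, each at its lowest located minimum. In electronic energy in the gas phase, the change from B3LYP-D3(BJ)/def2-SVP to PBE0-D3(BJ)/def2-SVP//B3LYP-D3(BJ)/def2-SVP raises the barrier, counted from the reactant at its lowest located minimum, by 4.7 kcal/mol.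

A third functional on that basis set brings a barrier of 38.1 kcal/mol at ωB97X-D/def2-SVP//B3LYP-D3(BJ)/def2-SVP in the gas phase, in electronic energy, above the reactant at its lowest located minimum. Its counterpart for the whole step is a reaction energy of -17.2 kcal/mol at ωB97X-D/def2-SVP//B3LYP-D3(BJ)/def2-SVP in the gas phase, in electronic energy, between the reactant and the product, each at its lowest located minimum. In electronic energy in the gas phase, the change from B3LYP-D3(BJ)/def2-SVP to ωB97X-D/def2-SVP//B3LYP-D3(BJ)/def2-SVP raises the barrier, counted from the reactant at its lowest located minimum, by 7.4 kcal/mol.

Now that functional stays in place and the basis set changes, in two further single points. The first of them yields a barrier of 34.3 kcal/mol at ωB97X-D/6-311+G(d,p)//B3LYP-D3(BJ)/def2-SVP in the gas phase, in electronic energy, above the reactant at its lowest located minimum. The step as a whole comes out with a reaction energy of -16.9 kcal/mol at ωB97X-D/6-311+G(d,p)//B3LYP-D3(BJ)/def2-SVP in the gas phase, in electronic energy, between the reactant and the product, each at its lowest located minimum. In electronic energy in the gas phase, the change from B3LYP-D3(BJ)/def2-SVP to ωB97X-D/6-311+G(d,p)//B3LYP-D3(BJ)/def2-SVP raises the barrier, counted from the reactant at its lowest located minimum, by 3.6 kcal/mol.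

The second of them yields a barrier of 36.0 kcal/mol at ωB97X-D/def2-TZVP//B3LYP-D3(BJ)/def2-SVP in the gas phase, in electronic energy, above the reactant at its lowest located minimum. Next to this stands a reaction energy of -15.4 kcal/mol at ωB97X-D/def2-TZVP//B3LYP-D3(BJ)/def2-SVP in the gas phase, in electronic energy, between the reactant and the product, each at its lowest located minimum. In electronic energy in the gas phase, the change from B3LYP-D3(BJ)/def2-SVP to ωB97X-D/def2-TZVP//B3LYP-D3(BJ)/def2-SVP raises the barrier, counted from the reactant at its lowest located minimum, by 5.3 kcal/mol.

One functional remains, on the basis set just used. The calculation there arrives at a barrier of 38.5 kcal/mol at M06-2X/def2-TZVP//B3LYP-D3(BJ)/def2-SVP in the gas phase, in electronic energy, above the reactant at its lowest located minimum. For the whole step it has a reaction energy of -12.1 kcal/mol at M06-2X/def2-TZVP//B3LYP-D3(BJ)/def2-SVP in the gas phase, in electronic energy, between the reactant and the product, each at its lowest located minimum. In electronic energy in the gas phase, the change from B3LYP-D3(BJ)/def2-SVP to M06-2X/def2-TZVP//B3LYP-D3(BJ)/def2-SVP raises the barrier, counted from the reactant at its lowest located minimum, by 7.8 kcal/mol.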